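Read from the structures as drawn, `COC/[CH:7]=[S+:2]/[O-:6].C[C:1]#[C:8]c1ccoc1>>COC[C@H:7]1[S:2][O:6][C:8](c2ccoc2)=[C:1]1C` joins two molecules. In `COC/[CH:7]=[S+:2]/[O-:6]` the reacting unit is a chain of three atoms: C7 is doubly bonded to S2, and S2 is singly bonded to O6. S2 bears a formal plus charge and O6 a formal minus charge. C7 carries one hydrogen and a methoxymethyl group, whose ether oxygen is separated from C7 by one methylene carbon. In `C[C:1]#[C:8]c1ccoc1` the two ends of the triple bond C1-C8 carry different groups. C1 bears a methyl group, and C8 bears a furan ring, attached through a ring carbon that has no bond to the furan oxygen.

The product `COC[C@H:7]1[S:2][O:6][C:8](c2ccoc2)=[C:1]1C` shows how the two molecules are joined. C7 is bonded to the methyl-bearing C1, and O6 is bonded to the furan-bearing C8. S2 and O6 remain joined to each other, so a five-membered ring closes, running C7, S2, O6, C8, C1 and back to C7. Within that ring, C1 and C8 remain joined by a double bond, and both formal charges are absent as drawn. C7 is a stereocentre in the product, holding a hydrogen, the methoxymethyl group, S2 and C1. The methyl group, the furan ring and the methoxymethyl group stay on the carbons that bore them.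

Two bonds form in this step, C7-C1 and O6-C8. C7-S2 drops to a single bond, while C1-C8 passes from triple to double as drawn. At the saddle point the reacting atoms form a ring of five atoms.

Energies are electronic, at B3LYP-D3(BJ)/def2-SVP; the barrier is counted from the complex of the two partners; each number in a solvent rests on single points at the gas-phase geometries and is set against the gas phase; 0.5 kcal/mol or less counts as about the same. The calculation assigns this saddle point a barrier of 20.9 kcal/mol in the gas phase. For acetonitrile, the conductor-like model raises the barrier by 0.8 kcal/mol; SMD raises it by 0.8 kcal/mol. For toluene, the conductor-like model raises the barrier by 0.4 kcal/mol; SMD raises it by 0.5 kcal/mol: both count as about the same as in the gas phase. Between the two solvents in the conductor-like model the barrier differs by 0.4 kcal/mol, which counts as about the same. By charge is meant the IAO charge. The labelled atoms are C7, S2 and O6 of the three-atom chain and C1 and C8 of the triple bond; at them C7-C1 and O6-C8 form, C7-S2 drops to a single bond and C1-C8 passes from triple to double. At the transition state the labelled atoms bear 0.35 e less charge, signs aside, than at the reactant end of the path. In every 100 steps computed alike whose labelled atoms bear over 0.10 e less charge, signs aside, at the transition state, acetonitrile in the conductor-like model lowers the barrier in 31, raises it in 34 and leaves it about the same in 35: this step belongs to the 34 with the higher barrier; in SMD acetonitrile raises this step's barrier. With the geometries unchanged, a better level, ωB97M-V/def2-TZVP, gives this step a gas-phase barrier of 28.6 kcal/mol.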